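`[C-:9]#[O+:5].CO[C:3](=O)[CH2:8]N`

Look at the two ends of the bond that has to go. C3 is the carbon of the ester group, carrying the carbonyl oxygen and the methoxy group. C8 is the methylene carbon next to it, and it carries the amino group. The third carbon, C9, belongs to carbon monoxide and is bonded only to O5. The step as drawn is `[C-:9]#[O+:5].CO[C:3](=O)[CH2:8]N>>CO[C:3](=O)[C:9](=[O:5])[CH2:8]N`.

Reading the two sides against each other, carbon monoxide has pushed into the chain. C8-C3 breaks, C8-C9 forms and C3-C9 forms, all in the same step. The product has C9 as a ketone carbon bearing O5, between the ester carbon and the methylene carbon.

The saddle point and the minima on both sides were optimised at B3LYP-D3(BJ)/def2-SVP, and every other level here is a single point on those geometries. At the saddle point, three of the four labelled atoms form a ring, and a bond that changes lies outside it.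

For a chemist weighing this insertion, the questions are plain. How high is the climb at the level of the geometry? What does the dispersion term do to that figure, and what do other levels do to it? The level is B3LYP-D3(BJ)/def2-SVP in the gas phase and the energies are given in electronic energy, unless something else is named; a barrier is counted from the separated molecules.

On the dispersion term, at B3LYP-D3(BJ)/def2-SVP, in electronic energy, the D3(BJ) dispersion term lowers the barrier, counted from the separated molecules, by 3.9 kcal/mol. Turning to a second level, in electronic energy in the gas phase, the change from B3LYP-D3(BJ)/def2-SVP to M06-2X/def2-TZVP//B3LYP-D3(BJ)/def2-SVP raises the barrier, counted from the separated molecules, by 10.5 kcal/mol. The remaining level is treated the same way, and in electronic energy in the gas phase, the change from B3LYP-D3(BJ)/def2-SVP to ωB97M-V/def2-TZVP//B3LYP-D3(BJ)/def2-SVP raises the barrier, counted from the separated molecules, by 12.4 kcal/mol.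

With the shifts in hand, the barriers themselves can be set down in the same order. With the saddle point and the minima on both sides kept as optimised at B3LYP-D3(BJ)/def2-SVP, the barrier in electronic energy above the separated molecules in the gas phase comes to 57.1 kcal/mol at B3LYP-D3(BJ)/def2-SVP, 61.0 kcal/mol at B3LYP/def2-SVP, 67.6 kcal/mol at M06-2X/def2-TZVP and 69.5 kcal/mol at ωB97M-V/def2-TZVP.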